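`CC(C)[C:3]1=[CH:6][CH2:1][N:8]=[N:4][C@@H:9]1C`

I start with the ring as drawn. C3 carries the isopropyl group and is doubly bonded to C6. C9 sits next to C3 and carries a methyl group and one hydrogen. C1 is a methylene, bonded to C6 on one side and to N8 on the other. C9 is bonded to N4, and N4 and N8 are doubly bonded to each other. That closes a ring of six atoms.

The step as drawn is `CC(C)[C:3]1=[CH:6][CH2:1][N:8]=[N:4][C@@H:9]1C>>CC(C)/[C:3]([CH:6]=[CH2:1])=[CH:9]\C.[N:8]#[N:4]`.

The step drawn here, read from left to right, is a retro-Diels-Alder loss of dinitrogen from a 3,6-dihydropyridazine to a diene.

Now I list what has to change. C1-N8 breaks. C9-N4 breaks. That makes two bonds lost from the ring, and the nitrogen pair leaves. C6-C3 drops to a single bond. C1-C6 rises to a double bond, and so does C3-C9. N4-N8 rises to a triple bond.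

Three questions are open for me. How high is the saddle point of this change? How much does that height differ from one level to the next? And how much energy lies between the two sides?

The saddle point and the minima on both sides were optimised at B3LYP-D3(BJ)/def2-SVP in the gas phase. Every other level is a single point on those geometries.

The level is B3LYP-D3(BJ)/def2-SVP in the gas phase and the energies are given in electronic energy, unless something else is named; a barrier is counted from the reactant at its lowest located minimum.

I begin with the height. The step has a barrier of 9.5 kcal/mol in electronic energy above the reactant at its lowest located minimum at B3LYP-D3(BJ)/def2-SVP in the gas phase. The next single point gives a barrier of 9.2 kcal/mol in electronic energy above the reactant at its lowest located minimum at B3LYP/6-31G(d)//B3LYP-D3(BJ)/def2-SVP in the gas phase. Then I write down a barrier of 11.5 kcal/mol in electronic energy above the reactant at its lowest located minimum at M06-2X/6-311+G(d,p)//B3LYP-D3(BJ)/def2-SVP in the gas phase. After that comes a barrier of 11.9 kcal/mol in electronic energy above the reactant at its lowest located minimum at PBE0-D3(BJ)/def2-TZVP//B3LYP-D3(BJ)/def2-SVP in the gas phase. The list closes with a barrier of 13.4 kcal/mol in electronic energy above the reactant at its lowest located minimum at ωB97X-D/6-311+G(d,p)//B3LYP-D3(BJ)/def2-SVP in the gas phase.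

Now I turn to the two sides of the step. How much energy lies between them? I begin with a -28.1 kcal/mol reaction energy in electronic energy between the separate, relaxed molecules of the two sides at B3LYP-D3(BJ)/def2-SVP in the gas phase. Next I note a -31.1 kcal/mol reaction energy in electronic energy between the separate, relaxed molecules of the two sides at B3LYP/6-31G(d)//B3LYP-D3(BJ)/def2-SVP in the gas phase. Then comes a -31.5 kcal/mol reaction energy in electronic energy between the separate, relaxed molecules of the two sides at M06-2X/6-311+G(d,p)//B3LYP-D3(BJ)/def2-SVP in the gas phase. The next entry is a -24.6 kcal/mol reaction energy in electronic energy between the separate, relaxed molecules of the two sides at PBE0-D3(BJ)/def2-TZVP//B3LYP-D3(BJ)/def2-SVP in the gas phase. I close this list with a -29.4 kcal/mol reaction energy in electronic energy between the separate, relaxed molecules of the two sides at ωB97X-D/6-311+G(d,p)//B3LYP-D3(BJ)/def2-SVP in the gas phase.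

Back to the saddle point. I now set each barrier against the one from the level of the geometries, keeping the order I used.

To begin, in electronic energy in the gas phase, the change from B3LYP-D3(BJ)/def2-SVP to B3LYP/6-31G(d)//B3LYP-D3(BJ)/def2-SVP moves the barrier, counted from the reactant at its lowest located minimum, by 0.2 kcal/mol, which counts as about the same. Next, in electronic energy in the gas phase, the change from B3LYP-D3(BJ)/def2-SVP to M06-2X/6-311+G(d,p)//B3LYP-D3(BJ)/def2-SVP raises the barrier, counted from the reactant at its lowest located minimum, by 2.0 kcal/mol. Then, in electronic energy in the gas phase, the change from B3LYP-D3(BJ)/def2-SVP to PBE0-D3(BJ)/def2-TZVP//B3LYP-D3(BJ)/def2-SVP raises the barrier, counted from the reactant at its lowest located minimum, by 2.4 kcal/mol. Finally, in electronic energy in the gas phase, the change from B3LYP-D3(BJ)/def2-SVP to ωB97X-D/6-311+G(d,p)//B3LYP-D3(BJ)/def2-SVP raises the barrier, counted from the reactant at its lowest located minimum, by 3.9 kcal/mol.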